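What has to happen in `CCO[C:8](=O)[O:2]/[C:4](C)=[CH:1]\[C:6](CC)=[O:7]>>CCO[C:8](=O)[O:7]/[C:6](CC)=[CH:1]\[C:4](C)=[O:2]`, and how high is the barrier for it?

Start with the two bonds to the carbonyl carbon C8: O7-C8 forms and O2-C8 breaks. The other four changes lie along the chain between those two oxygens. Read the reactant from left to right. An ethyl group sits on an oxygen, that oxygen sits on C8, and C8 also carries a doubly bonded oxygen and O2. So C8 is the centre of an ethyl carbonate group, with three oxygens around it. O2 joins this group to C4, which also carries a methyl group and a double bond to C1. C1 has one hydrogen and a single bond to C6. C6 carries an ethyl group and a double bond to O7, so that end of the chain is a ketone.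

Now walk along the five atoms O2, C4, C1, C6 and O7. Each end is an oxygen, and in the product the two ends have swapped roles: O7 is bound to both C6 and C8, and O2 is the ketone oxygen on C4. The chain adjusts to match. C6-C1 rises to a double bond and C4-O2 rises to a double bond, while O7-C6 drops to a single bond and C1-C4 drops to a single bond. C8 has three oxygens around it on both sides of the arrow, with O7 in the place of O2. The ethoxy oxygen and the doubly bonded oxygen keep their bonds to C8, and C1 keeps its hydrogen. No atom enters or leaves, so the product is an isomer of the reactant, with the carbonate now on the carbon bearing the ethyl group. How high is the barrier to that exchange?

Energies are electronic, at B3LYP-D3(BJ)/def2-SVP; the barrier is counted from the minimum at the reactant end of the path; each number in a solvent rests on single points at the gas-phase geometries and is set against the gas phase; 0.5 kcal/mol or less counts as about the same. For this passage of C8 from O2 to O7, the calculation finds a barrier of 15.8 kcal/mol in the gas phase. For acetonitrile, the conductor-like model raises the barrier by 0.3 kcal/mol; SMD leaves it unchanged to the tenth of a kcal/mol: both count as about the same as in the gas phase. For toluene, the conductor-like model raises the barrier by 0.2 kcal/mol; SMD lowers it by 0.1 kcal/mol: both count as about the same as in the gas phase. Acetonitrile and toluene leave the barrier about where the other does, 0.1 kcal/mol apart, both in the conductor-like model. By charge is meant the IAO charge. The labelled atoms are, as drawn, the chain-end oxygens O2 and O7, the three chain carbons C4, C1 and C6, and the carbonate carbon C8: O7-C8 forms, O2-C8 breaks, C6-C1 and C4-O2 rise to double bonds, and O7-C6 and C1-C4 drop to single bonds. The labelled atoms bear 0.11 e more charge, whatever its sign, at the transition state than at the reactant end of the path. In every 100 steps computed alike whose labelled atoms bear over 0.10 e more charge, signs aside, at the transition state, acetonitrile in the conductor-like model lowers the barrier in 62, raises it in 17 and leaves it about the same in 21: this step belongs to the 21 with about the same barrier; in SMD acetonitrile leaves this step's barrier about the same.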